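On the left of `[CH:6]#[N+:5][CH2-:8].C[C@@H](Br)[CH:4]=[O:2]>>C[C@@H](Br)[C@H:4]1[CH:6]=[N:5][CH2:8][O:2]1` you see a lone hydrogen on C6, a methylene end at C8, and, right next to the aldehyde carbon C4, a stereocentre bearing bromine and a methyl group. The step drawn here, read from left to right, is a 1,3-dipolar cycloaddition of a nitrile ylide to a carbonyl group. What is `[CH:6]#[N+:5][CH2-:8]`, then? It is a chain of three heavy atoms, C6, N5 and C8, with a formal positive charge on N5 and a formal negative charge on C8. And `C[C@@H](Br)[CH:4]=[O:2]`? It is an aldehyde, with C4 double-bonded to O2 and one hydrogen on C4. What do you find on the right? You find one neutral molecule, `C[C@@H](Br)[C@H:4]1[CH:6]=[N:5][CH2:8][O:2]1`, a five-membered ring holding one nitrogen and one oxygen. Which bonds are new? Two bonds form: C6-C4 and C8-O2. Which are gone? The drawing breaks no link between two atoms outright, but C4-O2 drops to a single bond, and the triple bond of the nitrile ylide appears as a double bond. C4 is now a second stereocentre, drawn with its configuration.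
Each reaction energy is the difference between the separate, relaxed molecules of the two sides: what the product side has, less what the reactant side has; the class is one in which two molecules become one; the geometries, the harmonic frequencies and the energies all come from one level, B3LYP-D3(BJ)/def2-SVP in the gas phase. This step has an electronic reaction energy of -56.8 kcal/mol; with zero-point energy it stands at -50.3 kcal/mol: a correction of +6.5 kcal/mol. Every vibration keeps some energy even at absolute zero, its zero-point energy; two molecules end as one, so free motion has turned into further vibrations, and the product side holds more zero-point energy. Taking every class together, over 22,029 computed steps in which two molecules become one, none larger than 28 non-hydrogen atoms, the corrections have their median at +4.5 kcal/mol; +3.4 kcal/mol to +5.6 kcal/mol holds four in five; so a step of no known class is estimated by its electronic reaction energy plus 4.5 kcal/mol, with 1.1 kcal/mol as the margin. That count is mostly of cycloadditions, though, and a whole class of any kind can lie outside its margin. +6.0 kcal/mol is the median correction of 51 counted steps of this one class; four in five of them lie from +5.6 kcal/mol to +6.6 kcal/mol; this step's own correction lies inside that range. Knowing the class sharpens the estimate: add 6.0 kcal/mol to the electronic reaction energy of a further step to reach the one with zero-point energy, margin 0.6 kcal/mol, that range's farthest reach from its median; such a margin covers the correction alone and says nothing of how accurate either reaction energy is. Worked on this step, the rule by the count of molecules gives -52.3 kcal/mol; computed: -50.3 kcal/mol; 2.0 kcal/mol apart, outside the count's margin of 1.1 kcal/mol. By the class's rule the estimate is -56.8 kcal/mol plus 6.0 kcal/mol, or -50.8 kcal/mol: a gap of 0.5 kcal/mol to the computed -50.3 kcal/mol, inside that rule's margin of 0.6 kcal/mol; here the class's rule comes nearer.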